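Let us put the step on the board and look at what sits on the reacting atoms: `C/[N:2]=[CH:1]/[CH:5]=[C:9](/c1cccc(C#N)c1)[O:6][C:4](C)=O>>C[N:2](/[CH:1]=[CH:5]\[C:9](c1cccc(C#N)c1)=[O:6])[C:4](C)=O`. On the left, N2 carries a methyl group and is drawn double to C1. C1 and C5 each carry a hydrogen, and C5 is drawn double to C9. C9 bears a benzene ring with a cyano group on it, and it also bears O6. O6 in turn holds C4, the carbon of an acetyl group, with its methyl group and its carbonyl oxygen. So the chain C1, C5, C9 lies between the nitrogen and the oxygen.

Now we read across to the right side. N2-C4 forms and O6-C4 breaks, so the acetyl group ends up on nitrogen. In the same step, C9-O6 rises to a double bond and C1-C5 rises to a double bond, while N2-C1 drops to a single bond and C5-C9 drops to a single bond. As drawn, from left to right, this step is a 1,5-shift of an acyl group from oxygen to nitrogen.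

We take the saddle point and the minima on both sides as optimised at B3LYP-D3(BJ)/def2-SVP, and every other level we name is a single point on those structures. How high is the barrier to this step, and what is its reaction energy? And how far do those numbers differ from level to level?

Energies are given in electronic energy at B3LYP-D3(BJ)/def2-SVP in the gas phase, unless something else is named, and a barrier is counted from the reactant at its lowest located minimum. For the saddle point on this path, the calculation finds a barrier in electronic energy above the reactant at its lowest located minimum at B3LYP-D3(BJ)/def2-SVP in the gas phase that comes to 7.4 kcal/mol. The two sides of the step stand apart by a -12.5 kcal/mol reaction energy in electronic energy between the separate, relaxed molecules of the two sides at B3LYP-D3(BJ)/def2-SVP in the gas phase.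

Let us keep the same functional and change the basis set. On the same structures we now write down a barrier in electronic energy above the reactant at its lowest located minimum at B3LYP-D3(BJ)/6-31G(d)//B3LYP-D3(BJ)/def2-SVP in the gas phase that comes to 9.0 kcal/mol. For the two sides, the board now carries a -10.4 kcal/mol reaction energy in electronic energy between the separate, relaxed molecules of the two sides at B3LYP-D3(BJ)/6-31G(d)//B3LYP-D3(BJ)/def2-SVP in the gas phase. Going from B3LYP-D3(BJ)/def2-SVP to B3LYP-D3(BJ)/6-31G(d)//B3LYP-D3(BJ)/def2-SVP, in electronic energy in the gas phase, raises the barrier, counted from the reactant at its lowest located minimum, by 1.6 kcal/mol.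

The last level changes the functional and the basis set at once, and we ask the same two questions of it. The saddle point now stands at a barrier in electronic energy above the reactant at its lowest located minimum at M06-2X/6-311+G(d,p)//B3LYP-D3(BJ)/def2-SVP in the gas phase that comes to 10.0 kcal/mol. Between the two sides, the computed value is a -10.3 kcal/mol reaction energy in electronic energy between the separate, relaxed molecules of the two sides at M06-2X/6-311+G(d,p)//B3LYP-D3(BJ)/def2-SVP in the gas phase. Going from B3LYP-D3(BJ)/def2-SVP to M06-2X/6-311+G(d,p)//B3LYP-D3(BJ)/def2-SVP, in electronic energy in the gas phase, raises the barrier, counted from the reactant at its lowest located minimum, by 2.6 kcal/mol.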